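`[CH:6]#[N+:9][CH2-:4].CCOC(=O)/[CH:8]=[CH:5]/C>>CCOC(=O)[C@H:8]1[CH2:4][N:9]=[CH:6][C@@H:5]1C`

`[CH:6]#[N+:9][CH2-:4].C/[CH:5]=[CH:8]/C>>C[C@@H:5]1[CH:6]=[N:9][CH2:4][C@H:8]1C`

One class holds both reactions shown: taken from left to right as drawn, either one is a 1,3-dipolar cycloaddition of a nitrile ylide to an alkene.

Same in the ethoxycarbonyl member and the methyl member: the left-hand side holds the nitrile ylide, a chain of C6, N9 and C4 with a formal plus charge on N9 and a formal minus charge on C4, and beside it an alkene with its double bond between C5 and C8 and a methyl group on C5. The right-hand side of each member is one neutral molecule, a five-membered ring of four carbons and one nitrogen. Going round that ring: C8, C4, N9, C6, C5, then back to C8. Two bonds form, C6-C5 and C4-C8, the same pair in both members. No bond is cut outright. C5-C8 drops to a single bond, the carbon-nitrogen triple bond of the ylide appears as a double bond in the ring, and the formal charges are gone. The one group that changes sits on C8: the ethoxycarbonyl member has an ethoxycarbonyl group there, the methyl member a methyl group. C8 is an atom whose bonds change, and the group is bonded directly to it on both sides, on the alkene at the left and on the ring at the right.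

Reaction energies are ranked with their signs, the more negative being the lower, and not ranked at 1.0 kcal/mol or less apart; the four numbers rest on the structures optimised at B3LYP-D3(BJ)/def2-SVP, on which the harmonic frequencies are computed at the same level; one definition serves both members: right-hand side less left-hand side, taken between the separate, relaxed molecules of the two sides; neither the level nor the medium changes: each number is a reaction energy at B3LYP-D3(BJ)/def2-SVP in the gas phase; the zero-point-corrected energy of a molecule is its electronic energy together with what its harmonic vibrations hold at absolute zero.

In electronic energy, -67.2 kcal/mol is computed as the reaction energy of the ethoxycarbonyl member, -68.7 kcal/mol as that of the methyl member; the difference comes to 1.5 kcal/mol, and the lower value belongs to the methyl member.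

The ethoxycarbonyl member has a reaction energy of -60.9 kcal/mol in the zero-point-corrected energy, the methyl member one of -62.0 kcal/mol: a difference of 1.1 kcal/mol, and the methyl member lies lower.

The difference, the methyl member's reaction energy less the ethoxycarbonyl member's, is itself a reaction energy: that of a formal exchange, the methyl member's reaction run forwards and the ethoxycarbonyl member's run backwards.

The step from electronic energy to the zero-point-corrected energy changes the reaction energy of the ethoxycarbonyl member by +6.3 kcal/mol and that of the methyl member by +6.7 kcal/mol; that takes the difference from -1.5 kcal/mol to -1.1 kcal/mol: a change of 0.4 kcal/mol.

Within the class (328 counted pairs from 315 reactions), by size, reaction energies shift by 6.1 kcal/mol in the median and differences change by 0.2 kcal/mol; eight in ten differences change by no more than 0.4 kcal/mol; 225 pairs can be ranked in electronic energy, and in the zero-point-corrected energy the ranking is unchanged in 219, reversed in none and lost, as too close, in 6; this pair was itself counted for the class.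

For one more pair from the class, take the difference as it stands in electronic energy and use that value in the zero-point-corrected energy: eight pairs out of ten stay within 0.4 kcal/mol; the ranking is kept in 219 of 225 ranked pairs; a difference changes by 0.2 kcal/mol in the median, a reaction energy on its own shifts by 6.1 kcal/mol: at least twice as much; the counts compare one setting with the other and give no verdict on the harmonic treatment.

This pair: a change of 0.4 kcal/mol in the difference, within the 0.4 kcal/mol that covers eight pairs in ten; in electronic energy as in the zero-point-corrected energy, the lower reaction energy belongs to the methyl member.

How often such an estimate holds was counted on some computed cases of the class; for further cases it may hold less often.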